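A: Read the reactant `[H]/N=[CH:6]/[CH:7](C)[NH:4]/[N:3]=[CH:1]\C` as drawn. C7 is a saturated carbon carrying a methyl group, the nitrogen N4 and the iminomethyl carbon C6. N4 bears a hydrogen and is joined to N3, and N3 is doubly bonded to C1, which carries the other methyl group.

B: And the product?

A: It is `[H]/N=[CH:6]/[C@H:1](C)/[N:3]=[NH+:4]\[CH-:7]C`. C6 now sits on C1. The drawing puts a positive formal charge on N4 and a negative one on C7.

B: Then the bookkeeping is short. C6-C1 forms and C7-C6 breaks. What would one make of that without a calculation?

A: The forecaster reasoned that a product with separated charges should lie high above the reactant in the gas phase. It reasoned that only a methyl group sits on the carbanion carbon, and that this group would give it no help. From that the forecaster inferred that the transition state would be late.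

B: And the sequence of events?

A: The forecaster pictured the old bond stretching first while C6 swings across. It thought that the new bond would contract decisively only once the old one was gone, so that a breaking stage would precede a forming stage. The forecaster argued that cleaving a carbon-carbon single bond while creating charges should cost a great deal of energy.

B: Fine. Before any figure, the conventions.

A: For energies, unless something else is named, an energy here is an electronic energy at B3LYP-D3(BJ)/def2-SVP in the gas phase, and a barrier is counted from the minimum at the reactant end of the path. For the bonding measures, bond orders are Wiberg bond orders in the IAO basis and charges are IAO charges.

B: Start at the reactant end of the stretch. Where do the migrating carbon and its two partners stand there?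

A: In the calculation, at 2% of the stretch of the path in which the bonds change the electronic energy at B3LYP-D3(BJ)/def2-SVP in the gas phase is 36.2 kcal/mol above the minimum at the reactant end of the path, with C6-C1 at 2.45 Å (bond order 0.05), C7-C6 at 1.69 Å (0.91).

B: Now the top. How high is the saddle point?

A: The path passes over an 82.6 kcal/mol barrier in electronic energy above the minimum at the reactant end of the path at B3LYP-D3(BJ)/def2-SVP in the gas phase. A single-point energy on the same geometry yields an 86.3 kcal/mol barrier in electronic energy above the minimum at the reactant end of the path at ωB97M-V/def2-TZVP//B3LYP-D3(BJ)/def2-SVP in the gas phase.

B: Set that against the estimate.

A: On the height, the blind forecast of 60.0 kcal/mol for the barrier in electronic energy above the minimum at the reactant end of the path at B3LYP-D3(BJ)/def2-SVP in the gas phase came out 22.6 kcal/mol too low.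

B: Where along the stretch does that saddle point lie?

A: The computed path says that the transition state lies at 62% of the stretch of the path in which the bonds change. The blind forecast that the transition state would be late does not hold: judged by how far the bond changes have come, the transition state is central.

B: The two carbon-carbon bonds are the next thing to look at. Where does each reach its midpoint?

A: For the new bond, C6-C1 reaches half of its change at 58% of the stretch of the path in which the bonds change; for the old one, C7-C6 reaches half of its change at 54% of that stretch.

B: What does that leave of the proposed sequence?

A: Regarding which bond goes when, the blind forecast that C7-C6 would change before C6-C1 along the path stays open: the calculation does not settle it.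

B: And the number of stages?

A: The forecast that the path would run in two stages does not hold: the path has a single stage.

B: Finish at the product end. Look again at C6 and its two partners, and at the energy there.

A: Close to the end of the stretch, at 98% of the stretch of the path in which the bonds change the electronic energy at B3LYP-D3(BJ)/def2-SVP in the gas phase is 64.5 kcal/mol above the minimum at the reactant end of the path, with C6-C1 at 1.64 Å (bond order 0.90), C7-C6 at 2.48 Å (0.05).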